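Four paths start from the same dipole and the same imine: which of them shows the lowest barrier, and what at the transition state goes with it?

The dipole is `C/[N+:1]([CH2-:7])=[CH:2]\C#N`. N1 carries a methyl group and the formal positive charge, and it stands between C7, a methylene end with the formal negative charge, and C2, which bears the cyano group. The imine is `C/[CH:9]=[N:5]/C`, with one methyl group on C9 and another on N5. Each end of the dipole must take one atom of the imine, and two bonds form. Every product as drawn holds a five-membered ring with two nitrogen atoms in it. In all four paths the double bond between C9 and N5 drops to a single bond, and so does the double bond between N1 and C2.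

Two choices span the four paths: the orientation of the imine and the shape of the transition state. Exo means that the methyl group on C9 points away from N1, the dipole's middle atom; endo means that it points to the side of N1. Path 2 forms C2-C9 and C7-N5, `C/[N+:1]([CH2-:7])=[CH:2]\C#N.C/[CH:9]=[N:5]/C>>C[N:1]1[CH2:7][N:5](C)[C@H:9](C)[C@H:2]1C#N`, and its transition state is exo. Path 3 forms C2-N5 and C7-C9, `C/[N+:1]([CH2-:7])=[CH:2]\C#N.C/[CH:9]=[N:5]/C>>C[N:1]1[CH2:7][C@H:9](C)[N:5](C)[C@@H:2]1C#N`, and its transition state is endo. Path 4 forms the same two bonds as path 3 and ends at `C[C@@H]1CN(C)[C@@H](C#N)N1C`, through an exo transition state. Path 1 forms the same two bonds as path 2 and ends at `C[C@@H]1[C@H](C#N)N(C)CN1C`, through an endo transition state.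

Three questions are open. How far have the new bonds come at each transition state? Do orientation and shape separate the barriers, and by how much? What do the two carbon ends of the dipole carry at those points?

Throughout, bond orders are Wiberg bond orders in the IAO basis and charges are IAO charges, at B3LYP-D3(BJ)/def2-SVP. In the calculation, the transition state is early in all four paths. Along path 2, C2-C9 stands at 27% of its change in bond order at the transition state of path 2, and C7-N5 stands at 34% of its change in bond order. Path 3 has the other pair of new bonds: C2-N5 stands at 26% of its change in bond order at the transition state of path 3, and C7-C9 stands at 43% of its change in bond order. In path 4, C2-N5 stands at 28% of its change in bond order at the transition state of path 4, and C7-C9 stands at 40% of its change in bond order. On path 1, C2-C9 stands at 36% of its change in bond order at the transition state of path 1, and C7-N5 stands at 34% of its change in bond order. As for the balance between the two bonds of path 1, C2-C9 and C7-N5 are about equally far along at the transition state of path 1.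

Energies enter at this point. The level is ωB97M-V/def2-TZVP//B3LYP-D3(BJ)/def2-SVP in the gas phase, the energies are given in electronic energy and a barrier is counted from the separated molecules, unless something else is named. The four paths line up, in rising order of the barrier in electronic energy above the separated molecules at ωB97M-V/def2-TZVP//B3LYP-D3(BJ)/def2-SVP in the gas phase: path 2, 3.6 kcal/mol; path 1, 4.9 kcal/mol; path 4, 8.2 kcal/mol, and path 3, 8.6 kcal/mol, about the same. Within the pair that forms C2-C9 and C7-N5, the barrier in electronic energy above the separated molecules at ωB97M-V/def2-TZVP//B3LYP-D3(BJ)/def2-SVP in the gas phase of path 2 lies 1.3 kcal/mol below that of path 1. Path 2 is favoured over path 1, of the paths computed. Turning to path 4, the barrier in electronic energy above the separated molecules at ωB97M-V/def2-TZVP//B3LYP-D3(BJ)/def2-SVP in the gas phase of path 4 lies 4.6 kcal/mol above that of path 2. Turning to path 3, the barrier in electronic energy above the separated molecules at ωB97M-V/def2-TZVP//B3LYP-D3(BJ)/def2-SVP in the gas phase of path 3 lies 5.0 kcal/mol above that of path 2. From the saddle points on to the products, the four reactions stand, in rising order of the reaction energy in electronic energy between the separate, relaxed molecules of the two sides at ωB97M-V/def2-TZVP//B3LYP-D3(BJ)/def2-SVP in the gas phase: path 4, -52.7 kcal/mol; path 1, -51.1 kcal/mol, and path 3, -50.9 kcal/mol, and path 2, -50.6 kcal/mol, about the same.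

What, then, do the transition states themselves carry? On the imine side, path 2 has 0.01 e on C9 at the transition state of path 2 and -0.28 e on N5. Path 3 has 0.01 e on C9 at the transition state of path 3 and -0.33 e on N5. Path 4 has -0.01 e on C9 at the transition state of path 4 and -0.31 e on N5. Path 1 has 0.02 e on C9 at the transition state of path 1 and -0.32 e on N5.

On the dipole side, the atom that bears the cyano group is C2, and its values run, in rising order of the charge on C2 at the transition state: path 2, -0.24 e; path 1, -0.21 e; path 3, -0.12 e, and path 4, -0.11 e, about the same. Does the charge on C2 at the transition state go along with the barrier here?

Among the four paths, in every pair that differs in both, the lower barrier in electronic energy above the separated molecules at ωB97M-V/def2-TZVP//B3LYP-D3(BJ)/def2-SVP in the gas phase goes with the more negative charge on C2 at the transition state.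

The methylene end of the dipole is C7, where the values stand, in rising order of the charge on C7 at the transition state: path 4, -0.25 e, and path 3, -0.23 e, about the same; path 1, -0.14 e, and path 2, -0.14 e, about the same. Does the charge on C7 at the transition state go along with the barrier here?

Among the four paths, in every pair that differs in both, the lower barrier in electronic energy above the separated molecules at ωB97M-V/def2-TZVP//B3LYP-D3(BJ)/def2-SVP in the gas phase goes with the less negative charge on C7 at the transition state; in one further pair the barrier differs though that charge does not.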